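What can be read off the drawing alone? In `C=[CH:3][O:5][NH:4][C:2](C)=O` the vinyl carbon C3 hangs on O5, and O5 is tied to N4. N4 carries a hydrogen and the acetyl carbon C2, which bears a methyl group and a carbonyl oxygen. C3 is doubly bonded to a terminal methylene group that takes no part. In `C=[CH:3][N@@H+:4]([O-:5])[C:2](C)=O` the vinyl group sits on nitrogen. N4 has a formal positive charge, O5 a formal negative one, and the link between these two atoms is still there. So C3-O5 breaks and N4-C3 forms. The three reacting atoms make a three-membered ring at the transition state.

What would one guess from that much? The forecaster reasoned that a neutral molecule passes into a product with separated charges and no surroundings to steady them. It reasoned that the transition state should therefore lie near the product end. The forecaster thought that a vinyl carbon held to two heteroatoms at a sharp angle would make the barrier costly, and it guessed a figure on that ground. The forecaster expected the carbon-oxygen bond to loosen ahead of the new bond to nitrogen, since that nitrogen is already substituted. It pictured no intermediate, so the path should pass through a single transition state.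

To test any of this, conventions have to be fixed. For the energies, what follows is electronic energy at B3LYP-D3(BJ)/def2-SVP in the gas phase wherever nothing else is named, with each barrier counted from the minimum at the reactant end of the path. For the bonds, the bond orders are of Wiberg's kind, in the IAO basis.

Where do the three ring atoms stand on the way up, and what has been paid there? The calculation gives a point to look at: at 27% of the stretch of the path in which the bonds change the electronic energy at B3LYP-D3(BJ)/def2-SVP in the gas phase is 36.7 kcal/mol above the minimum at the reactant end of the path, with N4-C3 at 1.84 Å (bond order 0.17), C3-O5 at 1.46 Å (0.90).

The next thing to know is where the top is. According to the calculation, the transition state lies at 65% of the stretch of the path in which the bonds change. On the placement: the blind forecast that the transition state would be late holds: judged by how far the bond changes have come, the transition state is late.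

How high is that top? The calculation gives a barrier of 63.6 kcal/mol in electronic energy above the minimum at the reactant end of the path at B3LYP-D3(BJ)/def2-SVP in the gas phase. A second treatment on the same geometries gives a barrier of 61.9 kcal/mol in electronic energy above the minimum at the reactant end of the path at ωB97M-V/def2-TZVP//B3LYP-D3(BJ)/def2-SVP in the gas phase. On the height: the blind forecast of 45.0 kcal/mol for the barrier in electronic energy above the minimum at the reactant end of the path at B3LYP-D3(BJ)/def2-SVP in the gas phase came out 18.6 kcal/mol too low.

What does the ring look like beyond the top, on the product side? There, at 74% of the stretch of the path in which the bonds change the electronic energy at B3LYP-D3(BJ)/def2-SVP in the gas phase is 62.1 kcal/mol above the minimum at the reactant end of the path, with N4-C3 at 1.53 Å (bond order 0.78), C3-O5 at 1.75 Å (0.36).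

Is there any pause along the way? On the course of the path: the blind forecast that the path would run in one stage holds: along the path the bonds change in one stage.

The last question is the sequence of the two bond changes. The calculation locates each one: N4-C3 is half changed at 52% of the stretch of the path in which the bonds change, and C3-O5 is half changed at 61% of that stretch. On the sequence: the blind forecast that C3-O5 would change before N4-C3 along the path is one that the numbers lean against: they put N4-C3 ahead, though not by enough on every measure for a firm call.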